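The drawn reaction, `COC(=O)[C:2]1=[CH:8][C@H:5]2C[C@](C)(C=O)[C@@H:1]1[O:4][C:6]2=O>>COC(=O)[C:2]1=[CH:1][C@@](C)(C=O)C[CH:5]=[CH:8]1.O=[C:6]=[O:4]`, shows at once which groups stand on or beside the reacting atoms. The step drawn here, read from left to right, is a retro-Diels-Alder loss of carbon dioxide from the bicyclic adduct of a 2-pyrone and an alkene. C1 and C5 are the bridgeheads of the reactant, and each bears one hydrogen. C1 is bonded to O4, to C2 and to a quaternary carbon that carries a methyl group and a formyl group. C5 is bonded to C6, to C8 and to a methylene carbon, and that methylene carbon is bonded to the same quaternary carbon. Three bridges of two atoms each join C1 and C5: C2 and C8, linked by a double bond; the quaternary and methylene carbons; and O4 and C6, the ring part of a cyclic ester, in which C6 also holds a carbonyl oxygen. C2, next to C1, bears the ester group with its methoxy end, and C8, next to C5, bears one hydrogen. Two bonds break, C5-C6 and C1-O4, and the bridge of O4 and C6 departs as carbon dioxide, `O=[C:6]=[O:4]`, in which O4-C6 rises to a double bond. The other product, `COC(=O)[C:2]1=[CH:1][C@@](C)(C=O)C[CH:5]=[CH:8]1`, is a six-membered carbocycle with two conjugated double bonds. In it, C2-C1 and C5-C8 each rise to a double bond and C8-C2 drops to a single bond. C1 and C5 are now alkene carbons, each bearing one hydrogen. The two barriers told here count from the reactant at its lowest located minimum; in this class one molecule passes through the saddle point; all at B3LYP-D3(BJ)/def2-SVP, geometries and harmonic frequencies too, as an ideal gas at 298.15 K and 1 atm. To reach a free energy of activation the electronic barrier is corrected for zero-point energy, for thermal enthalpy and, through minus the temperature times its change, for entropy. For this step the calculation gives 32.5 kcal/mol in electronic energy and 29.5 kcal/mol in free energy: its correction is -3.0 kcal/mol. The entropy term alone comes to -0.7 kcal/mol: a single molecule keeps its translation and nearly all its rotation on the way to the saddle point. 244 of this class's steps give a median correction of -3.0 kcal/mol; their middle four fifths span -3.5 kcal/mol to -2.6 kcal/mol; the step told here lies inside that range. A margin of 0.5 kcal/mol around the electronic barrier less 3.0 kcal/mol took in at least four in five of these steps: keep it for a further step. For this step the median correction gives 29.5 kcal/mol, the computed barrier 29.5 kcal/mol: a gap of 0.0 kcal/mol, inside the margin.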